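The forecaster reasoned from the drawing `CC1(C)[CH:2]=[CH:8][CH:9]=[CH:4]1.NC(=O)[CH:7]=[CH2:3]>>CC1(C)[C@@H:2]2[CH:8]=[CH:9][C@H:4]1[C@@H:7](C(N)=O)[CH2:3]2` that the ring would hold its four-carbon unit C2, C8, C9, C4 ready to react, with no conformational price to pay. As drawn, from left to right, this step is a Diels-Alder reaction. Partner A is `CC1(C)[CH:2]=[CH:8][CH:9]=[CH:4]1`, which bears C2, C4, C8 and C9, and partner B is `[CH2:3]=[CH:7]C(N)=O`, which bears C3 and C7.

In partner A the carbon bearing the two methyl groups links C2 and C4. In partner B the carbamoyl group stands on C7, and C3 is a methylene end. Two bonds form as drawn, C2-C3 and C4-C7. C8-C9 rises to a double bond, while C2-C8, C9-C4 and C3-C7 each drop to a single bond.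

The forecaster reasoned that C2 and C4 would be equivalent by symmetry, and that partner B alone would decide which new bond ran ahead. It argued that the amide group would draw electron density from the alkene, and that C3 would become the more electron-poor end. The forecaster expected C2-C3, at the unsubstituted end, to be the shorter partial bond at the saddle point. It expected C4-C7 to stay longer because C7 would carry the substituent. Both partial bonds should remain long at that point.

For the height of the climb, the forecaster reasoned from a familiar range of gas-phase barriers for a conjugated amide meeting a cyclic diene. It judged that the two methyl groups would push its estimate slightly upward. It reasoned that a strongly exothermic step should place the saddle point nearer the reactants than the product, and it concluded that the transition state would be early.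

Turning to the calculation, energies are given in electronic energy at ωB97X-D/def2-SVP//B3LYP-D3(BJ)/def2-SVP in the gas phase and a barrier is counted from the separated molecules, unless something else is named. The step as a whole carries a -34.6 kcal/mol reaction energy between the separate, relaxed molecules of the two sides, in electronic energy at ωB97X-D/def2-SVP//B3LYP-D3(BJ)/def2-SVP in the gas phase. Along the computed route, the path has a single stage. Between the saddle point and the separated molecules lies the barrier itself: on the geometries optimised at B3LYP-D3(BJ)/def2-SVP, the saddle point's and those of the minima on both sides, the barrier in electronic energy above the separated molecules in the gas phase comes to 11.1 kcal/mol at B3LYP-D3(BJ)/def2-SVP, 15.3 kcal/mol at B3LYP-D3(BJ)/def2-TZVP, 14.1 kcal/mol at M06-2X/6-311+G(d,p), 16.2 kcal/mol at ωB97M-V/def2-TZVP and 15.1 kcal/mol at ωB97X-D/def2-SVP. The blind forecast of 18.0 kcal/mol for the barrier in electronic energy above the separated molecules at ωB97X-D/def2-SVP//B3LYP-D3(BJ)/def2-SVP in the gas phase proved 2.9 kcal/mol too high.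

Bringing the partners into their saddle-point shapes has a price: the electronic distortion energy of partner A at B3LYP-D3(BJ)/def2-SVP in the gas phase, 19.5 kcal/mol, is larger than that of partner B, 8.7 kcal/mol. Set against this stands an electronic interaction energy of -17.0 kcal/mol between the two distorted partners at the transition state at B3LYP-D3(BJ)/def2-SVP in the gas phase. Between the frontier orbitals of the two molecules, the gap from the HOMO of partner B to the LUMO of partner A at B3LYP-D3(BJ)/def2-SVP, 6.3 eV, is larger than the gap from the HOMO of partner A to the LUMO of partner B at B3LYP-D3(BJ)/def2-SVP, 4.9 eV.

Now the geometry of the saddle point. The optimised structure has C2-C3 measuring 2.11 Å at the transition state. As for this distance, the forecast of 2.17 Å for C2-C3 proved 0.06 Å too long, which counts as a hit. The other new bond appears as C4-C7 measuring 2.42 Å. The forecast of 2.36 Å for C4-C7 proved 0.06 Å too short, which counts as a hit. For comparison, the finished product has C2-C3 measuring 1.56 Å at the product end of the path and C4-C7 measuring 1.58 Å.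

How far have the bonds come at the saddle point? Bond orders are Wiberg bond orders in the IAO basis and charges are IAO charges, at B3LYP-D3(BJ)/def2-SVP. The two new bonds show a bond order of 0.44 for C2-C3 at the transition state and a bond order of 0.28 for C4-C7. Within the ring of partner A stand a bond order of 1.39 for C8-C9, a bond order of 1.41 for C2-C8 and a bond order of 1.49 for C9-C4. The alkene of partner B has a bond order of 1.46 for C3-C7. Measured against the whole path, C2-C3 has made 45% of its change in bond order, and C4-C7 has made 29% of its change in bond order. The two forming bonds have made 37% of their change in bond order on average. The blind forecast that the transition state would be early holds: the transition state is early.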